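`Oc1cc2c(c(c1O)O)[C@@H]([CH:6]OC2=O)/C(=C\C(OCC)=O)C(OCC)=O.[CH2:3]=[CH:8]C#N`

C6 is the radical carbon of a lactone ring, bonded to the ring oxygen and to the ring carbon that bears the vinyl diester group, while C3 is the methylene end of an alkene whose other carbon, C8, bears the cyano group: `Oc1cc2c(c(c1O)O)[C@@H]([CH:6]OC2=O)/C(=C\C(OCC)=O)C(OCC)=O.[CH2:3]=[CH:8]C#N>>C1(=O)c2cc(c(c(c2[C@@H]([C@@H:6]([CH2:3][CH:8]C#N)O1)/C(=C\C(=O)OCC)C(OCC)=O)O)O)O`. In the product C6-C3 is a new bond, C3-C8 drops to a single bond, and the unpaired electron sits on C8.

As drawn, the step is an addition of a carbon radical to an alkene with an acceptor group.

The forecaster expected a clearly exothermic step with an early transition state. It reasoned that a sigma bond would be gained for a pi bond and that the cyano group should stabilize the new radical. A polar match between radical and alkene should lower the barrier. The forecaster judged that losing the stabilization from the oxygen would push the barrier up. The vinyl diester substituent should add a further penalty. Contacts between the partners should be partly lost on reaching the transition state, and that loss should cost energy too. The forecaster concluded that the barrier would sit above the small one assumed for simple alkyl radicals. It expected the forming bond to remain long.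

The computed structure has C6-C3 of length 2.27 Å in the transition state and a C3-C8 distance of 1.36 Å at the transition state. Beside that stand a C3-C8 distance of 1.33 Å at the start of the path and a C3-C8 distance of 1.49 Å at the product end. On the forming bond, the blind forecast of 2.30 Å for C6-C3 in the transition structure is 0.03 Å longer than the calculated value.

How high is the climb? The measure is gas-phase electronic energy, from the two partners' complex. A neural network potential named OrbMol v2 yielded both geometries and energies. The computation finds a barrier of 5.4 kcal/mol. The blind guess of 8.0 kcal/mol for the barrier lies 2.6 kcal/mol over the calculated value. For the step as a whole, the calculation yields a -30.6 kcal/mol reaction energy, between the path's two minima. The barrier starts from a single arrangement and conformer of the partners, and a lower one may exist. The potential was trained to match ωB97M-V in def2-TZVPD.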